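Here is what the forecaster looked at first, and I want you to look at it in the same way, with nothing in hand but the drawing: `C[C:6](=O)[N:3](C)/[CH:9]=[N:5]/c1cccc(F)c1>>C[C:6](=O)[N:5](c1cccc(F)c1)/[CH:9]=[N:3]/C`. As drawn, from left to right, this step is a 1,3-shift of an acyl group between the two nitrogens of an amidine.

What can you read straight off the structures? On the left, C6 is the carbonyl carbon of an acetyl group and is bonded to N3, which also carries a methyl group. C9 bears one hydrogen and joins N3 to N5, and N5 carries the fluorophenyl ring. On the right, the acetyl group is bonded to N5, and N3 keeps only its methyl group and its link to C9. So C6-N5 forms and C6-N3 breaks, while N3-C9 rises to a double bond and C9-N5 drops to a single bond.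

What did the forecaster make of this? It reasoned that C6 would have to travel between two nitrogens held together by C9. The forecaster pictured C6, N3, C9 and N5 closing into a tight ring at the top of the path. It argued that poor orbital alignment in that ring would cost energy. The forecaster reasoned that N5 would be a poor nucleophile toward C6, and it thought that the lone pair of N5 would be partly shared with the fluorophenyl ring. It argued that the fluorine should weaken N5 further. The forecaster thought that breaking C6-N3 would give up strong donation from N3 into the carbonyl. The forecaster concluded that the weak nucleophile would push the barrier upward. It judged that the transition state would be central. It guessed a value for each of the two changing carbon-nitrogen distances at the top of the path, with C6-N5 the longer of them.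

Now you can open the calculation. Energies are given in electronic energy at ωB97M-V/def2-TZVP//B3LYP-D3(BJ)/def2-SVP in the gas phase, unless something else is named, and a barrier is counted from the minimum at the reactant end of the path.

How high is the climb? The barrier in electronic energy above the minimum at the reactant end of the path in the gas phase, always with the saddle point and the minima on both sides as optimised at B3LYP-D3(BJ)/def2-SVP, comes to 36.2 kcal/mol at B3LYP-D3(BJ)/def2-SVP, 36.7 kcal/mol at B3LYP-D3(BJ)/6-31G(d), 40.0 kcal/mol at M06-2X/6-31G(d), 34.9 kcal/mol at PBE0-D3(BJ)/def2-TZVP and 37.6 kcal/mol at ωB97M-V/def2-TZVP. The blind forecast of 31.0 kcal/mol for the barrier in electronic energy above the minimum at the reactant end of the path at ωB97M-V/def2-TZVP//B3LYP-D3(BJ)/def2-SVP in the gas phase lies 6.6 kcal/mol under the calculated value. The step as a whole comes with a reaction energy of 10.3 kcal/mol in electronic energy between the minima at the two ends of the path at ωB97M-V/def2-TZVP//B3LYP-D3(BJ)/def2-SVP in the gas phase.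

What does the top of that climb look like? The saddle point carries a single imaginary frequency of 316i cm-1. And what moves in that mode? Of the stretching of the two forming and breaking bonds in the imaginary mode, C6-N3 makes up 61%.

Take the breaking bond next, and follow it along the path. You start from C6-N3 at 1.41 Å at the reactant end of the path. The saddle point then has C6-N3 at 1.80 Å at the transition state. The forecast of 1.95 Å for C6-N3 is 0.15 Å longer than the calculated value and counts as a hit.

Now turn to the new bond, and read it from the other end of the path. It finishes as C6-N5 at 1.42 Å at the product end of the path. The saddle point holds C6-N5 at 1.77 Å at the transition state. The forecast of 2.02 Å for C6-N5 is 0.25 Å longer than the calculated value.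

Distances alone leave you with one more question, so you need a measure of electrons as well. By bond order is meant the Wiberg bond order in the IAO basis, by charge the IAO charge, at B3LYP-D3(BJ)/def2-SVP. Begin with the two nitrogens. The reactant has N3 with a charge of -0.15 e at the reactant end of the path and N5 with a charge of -0.32 e. The saddle point has N3 with a charge of -0.23 e at the transition state and N5 with a charge of -0.23 e.

How far has each bond come by then? Around the migrating carbon you find C6-N5 with a bond order of 0.54 and C6-N3 with a bond order of 0.51. Inside the amidine unit you find N3-C9 with a bond order of 1.53 and C9-N5 with a bond order of 1.37. Put these against the two ends of the path: C6-N5 has made 50% of its change in bond order, and C6-N3 has made 54% of its change in bond order. On average the two forming and breaking bonds stand at 52% of their change in bond order. The saddle point also comes with a synchronicity of 0.97 at the transition state. At the transition state, C6-N3 and C6-N5 are about equally far along. The blind forecast that the transition state would be central holds: the transition state is central.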